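`C[B:7](C)[C@@H:1]1[CH:9]=[CH:6][CH:8]=[C:3]1F`

Start with what sits on the ring as drawn: C1 carries a dimethylboryl group through B7 and one hydrogen, and its ring neighbour C3 carries a fluorine: `C[B:7](C)[C@@H:1]1[CH:9]=[CH:6][CH:8]=[C:3]1F>>C[B:7](C)[C@:3]1(F)[CH:1]=[CH:9][CH:6]=[CH:8]1`. As drawn, from left to right, this step is a [1,5]-sigmatropic shift of a boryl group around a cyclopentadiene ring.

What is the reactant? It is a five-membered carbon ring of C1, C9, C6, C8 and C3, closed by the single bond between C3 and C1. C1 is the one saturated ring carbon. The other four ring carbons form two double bonds, C9 to C6 and C8 to C3. C9, C6 and C8 each bear one hydrogen, and C3 bears the fluorine in that position. And the boron? B7 has three carbons around it: C1 and the two methyl carbons.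

Which bonds change? You can read all six off the two structures. B7-C1 breaks. B7-C3 forms. Around the ring, C3-C8 drops to a single bond, and C6-C9 drops to a single bond. C1-C9 rises to a double bond, and C8-C6 rises to a double bond. The carbon-fluorine bond stands in both structures, and so do the two bonds from boron to its methyl groups.

What is new in the product? C3 is now the saturated ring carbon, and it bears the fluorine and the dimethylboryl group on the same atom, while C1 keeps its hydrogen and has lost the boron.

Gas phase, electronic energies, barriers from the reactant at its lowest located minimum; the geometries come from B3LYP-D3(BJ)/def2-SVP. The barrier of this step: 11.6 kcal/mol at B3LYP-D3(BJ)/def2-SVP; 11.4 kcal/mol at ωB97M-V/def2-TZVP; the move, -0.2 kcal/mol. Its class, 38 steps computed alike, has a median of -1.2 kcal/mol for that change, with eight of ten from -2.2 kcal/mol to -0.5 kcal/mol: this step lies over the upper end of that span. What to allow for on a next step of this class computed alike: 1.0 kcal/mol around the barrier at B3LYP-D3(BJ)/def2-SVP with the class's median added, as in eight of ten or more of these steps. This step's own sum, 10.4 kcal/mol, misses its barrier at ωB97M-V/def2-TZVP by 1.0 kcal/mol: within the allowance; that allowance is the span's longer side: a step can lie beyond the nearer end of the span and within the allowance; with nothing added the two barriers lie 0.2 kcal/mol apart; this step is one of the 38 steps counted.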